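On seeing `Clc1ccccc1C1=CC=CCC1` and `Clc1ccccc1C1=CCCC=C1`, the forecaster thought at once of a hydrogen shift across a diene held inside a ring. The labelled reaction is `Clc1ccccc1[C:6]1=[CH:7][CH:5]=[CH:3]C[CH2:1]1>>Clc1ccccc1[C:6]1=[CH:1]C[CH2:3][CH:5]=[CH:7]1`. H1 begins on C1, a saturated ring carbon joined to C6, and C6 bears the chlorophenyl group. The chain of carbons from C1 through C6, C7 and C5 to C3 links the two ends of the transfer. As drawn, H1-C1 breaks and H1-C3 forms. In the same step C1-C6 rises to a double bond and C6-C7 drops to a single bond. Likewise C7-C5 rises to a double bond and C5-C3 drops to a single bond. The six-membered ring remains a conjugated diene on both sides of the arrow, with the double bonds moved round by one position.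

The forecaster reasoned that the ring keeps the two end carbons within reach of each other, so that the hydrogen could pass from one to the other in a closed cycle of six electrons. It reasoned that no charges and no radical centres should develop on the way. The forecaster judged the two ends of the shift to be nearly equivalent, since the aryl group would stay conjugated to a double bond on either side. From this the forecaster concluded that the hydrogen should lie about midway between the two carbons at the saddle point, and that both partial bonds should be clearly stretched beyond an ordinary bond from carbon to hydrogen. The transition state was therefore expected to be central. The forecaster assumed that the aryl group on C6 would do almost nothing to the barrier, and it thought the same of the remote chlorine. The height itself was expected to come from the need for the hydrogen to bridge two carbons kept apart by the ring, and the forecaster thought that the cyclic delocalisation would give back only a limited amount.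

The geometry comes before the energy. The migrating hydrogen starts with H1-C1 at 1.10 Å at the reactant end of the path. The optimised saddle point has H1-C1 at 1.52 Å at the transition state. For this breaking bond, the forecast of 1.44 Å for H1-C1 was 0.08 Å too short, which counts as a hit. The new contact on the other side of the hydrogen appears as H1-C3 at 1.51 Å. The forecast of 1.46 Å for H1-C3 was 0.05 Å too short, which counts as a hit. At the far minimum the transfer is complete, with H1-C3 at 1.11 Å at the product end of the path.

The next question is how far the electronic reorganisation has come at that geometry. Here by bond order is meant the Wiberg bond order in the IAO basis, by charge the IAO charge, at B3LYP-D3(BJ)/def2-SVP. In the calculation H1-C1 stands at 54% of its change in bond order at the transition state, and H1-C3 stands at 47% of its change in bond order. The carbon frame shows a bond order of 1.36 for C1-C6 and a bond order of 1.39 for C6-C7. Its other pair of bonds has a bond order of 1.46 for C7-C5 and a bond order of 1.38 for C5-C3. The whole set of changes yields a synchronicity of 0.94 at the transition state. As to where the saddle point lies along the path, the blind forecast that the transition state would be central holds: the transition state is central.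

What remains is the height of the climb. The convention for it is this: unless something else is named, an energy here is an electronic energy at ωB97M-V/def2-TZVP on geometries from B3LYP-D3(BJ)/def2-SVP in the gas phase, and a barrier is counted from the minimum at the reactant end of the path. The hydrogen transfer in this ring carries a 45.3 kcal/mol barrier in electronic energy above the minimum at the reactant end of the path at ωB97M-V/def2-TZVP//B3LYP-D3(BJ)/def2-SVP in the gas phase. On that height, the blind forecast of 37.0 kcal/mol for the barrier in electronic energy above the minimum at the reactant end of the path at ωB97M-V/def2-TZVP//B3LYP-D3(BJ)/def2-SVP in the gas phase was 8.3 kcal/mol too low.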